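`COC(=O)[C:9]1=[C:6](c2ccccc2F)[N:2](C)[C:1](=[O:10])[C:3]1=[O:7]>>COC(=O)[C:9](/[C:6](c1ccccc1F)=[N:2]/C)=[C:3]=[O:7].[C-:1]#[O+:10]`

`COC(=O)[C:9]1=[C:6](Oc2ccccc2)[N:2](C)[C:1](=[O:10])[C:3]1=[O:7]>>COC(=O)[C:9](/[C:6](Oc1ccccc1)=[N:2]/C)=[C:3]=[O:7].[C-:1]#[O+:10]`

As drawn, from left to right, either reaction is a loss of carbon monoxide from a pyrrole-2,3-dione to an imidoylketene.

The single change between the two structures is the group on C6: the 2-fluorophenyl member has a benzene ring bonded to C6 through a ring carbon, with fluorine on the neighbouring ring carbon, and the phenoxy member has a benzene ring bonded to C6 through an oxygen atom. The rest of the drawing is the same in both. Each reactant is a five-membered ring with one nitrogen and two neighbouring carbonyl groups. Going round it, the atoms are N2, C1, C3, C9 and C6. N2 bears a methyl group, C1 bears O10, C3 bears O7, and C9 bears the methyl ester, with a double bond from C9 to C6. In both members N2-C1 and C1-C3 break, so C1 leaves the ring with O10 as carbon monoxide. No new bond joins two atoms that were apart. The ring opens to a chain: N2-C6 rises to a double bond, C9-C6 drops to a single bond, and C3-C9 rises to a double bond; in the departing carbon monoxide, C1-O10 rises to a triple bond. The varied group stands on C6, an atom in neither broken bond but directly bonded to N2, which is one end of a broken bond. The products are carbon monoxide and the open imidoylketene, in which C9 still carries the ester, C3 keeps O7, and the methyl group stays on N2.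

No structure is optimised anew for either level: the geometries are those of B3LYP-D3(BJ)/def2-SVP; a barrier means, for both members, the height above the reactant at its lowest located minimum; the barriers are given in electronic energy, in the gas phase; no lower barrier is named where the two lie within 1.0 kcal/mol.

At B3LYP-D3(BJ)/def2-SVP, the 2-fluorophenyl member has a barrier of 45.4 kcal/mol and the phenoxy member one of 42.7 kcal/mol; the phenoxy member's is the lower by 2.7 kcal/mol.

The 2-fluorophenyl member comes to a barrier of 40.5 kcal/mol at B3LYP-D3(BJ)/def2-TZVP, the phenoxy member to one of 38.3 kcal/mol; the phenoxy member's is the lower by 2.2 kcal/mol.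

With the change of level the 2-fluorophenyl member's barrier moves by -4.9 kcal/mol and the phenoxy member's by -4.4 kcal/mol: the gap (the phenoxy member's barrier less the 2-fluorophenyl member's) goes from -2.7 kcal/mol to -2.2 kcal/mol and so moves by 0.5 kcal/mol.

Over 202 counted pairs, made of 139 reactions of this class, a gap moves by 0.3 kcal/mol in the median where a barrier moves by 5.1 kcal/mol (sizes alone), and by 0.5 kcal/mol or less in eight pairs of ten; where the gap is called at B3LYP-D3(BJ)/def2-SVP, in 139 pairs, the order holds at B3LYP-D3(BJ)/def2-TZVP in 126, turns in none and is too close to call in 13; this pair is one of those counted.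

Should a further pair of this class come up, the estimate of the gap at B3LYP-D3(BJ)/def2-TZVP is the gap at B3LYP-D3(BJ)/def2-SVP, to within 0.5 kcal/mol in eight cases of ten; a barrier by itself moves by 5.1 kcal/mol in the median, at least twice as far as a gap (0.3 kcal/mol); these numbers leave aside how near either level comes to the truth.

Worked on this pair: a move of 0.5 kcal/mol, within the allowance of 0.5 kcal/mol; the pair's order holds: the phenoxy member has the lower barrier at B3LYP-D3(BJ)/def2-SVP and at B3LYP-D3(BJ)/def2-TZVP.

How often such an estimate holds was counted on some computed cases of the class; for further cases it may hold less often.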